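The question is which bonds change in this step, and what allowance its barrier calls for on a next step of its class. The groups at the reacting atoms can be read off the reaction as drawn, `CC(C)C/[CH:5]=[CH:7]\[CH2:2][SiH3:6]>>CC(C)C[C@H:5]([CH:7]=[CH2:2])[SiH3:6]`. The step drawn here, read from left to right, is a 1,3-silyl shift of an allylsilane.

The reactant is an open chain with no ring, and its one double bond joins C5 to C7, drawn cis. C5 carries one hydrogen and an isobutyl group, attached through the methylene carbon of that group. C7 carries one hydrogen and stands between C5 and C2. C2 is a methylene carbon, bonded to C7 and to Si6. Si6 is the silicon of a silyl group: it bears three hydrogens, and C2 is its one link to the carbon chain.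

The step makes one new bond to silicon and breaks one. Si6-C5 forms and Si6-C2 breaks, so the silyl group passes from one end of the three-carbon unit C2, C7, C5 to the other end. C2-C7 rises to a double bond, and C7-C5 drops to a single bond. The three hydrogens stay on Si6, and no bond inside the isobutyl group changes.

The product is an isomer of the reactant, again an open chain. C7 and C2 now form a terminal vinyl group. C5 now bears four different groups: a hydrogen, the isobutyl group, the vinyl group and the silyl group. It is a stereocentre, drawn as one configuration.

Both barriers are electronic energies in the gas phase, counted from the reactant at its lowest located minimum, on geometries from B3LYP-D3(BJ)/def2-SVP. This step's barrier reads 52.9 kcal/mol at B3LYP/def2-SVP and 51.9 kcal/mol at B3LYP-D3(BJ)/def2-SVP, a move by -1.0 kcal/mol. Its class, 138 steps computed alike, has a median of -1.6 kcal/mol for that change, with eight of ten from -2.6 kcal/mol to -0.4 kcal/mol: this step lies inside that span. Add the class's median to a barrier at B3LYP/def2-SVP: in eight of ten or more of these steps the sum lay within 1.2 kcal/mol of the barrier at B3LYP-D3(BJ)/def2-SVP; on a next step of the class allow for as much. For this step too the sum came within the allowance: 51.3 kcal/mol, 0.6 kcal/mol from its barrier at B3LYP-D3(BJ)/def2-SVP; taken as it is, the barrier at B3LYP/def2-SVP misses that at B3LYP-D3(BJ)/def2-SVP by 1.0 kcal/mol; this step is itself among the 138 steps counted.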